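The reactant end of the path holds the two partners of this step, which stand to the left of the arrow in the scheme: `C1CCC(/[CH:7]=[S+:3]/[O-:8])C1.FC(F)(F)[C:1]#[CH:5]>>FC(F)(F)[C:1]1=[CH:5][C@H:7](C2CCCC2)[S:3][O:8]1`. As drawn, from left to right, this step is a 1,3-dipolar cycloaddition of a sulfine (a thiocarbonyl oxide) to an alkyne.

In the sulfine, C7 carries one hydrogen and a cyclopentyl ring and is double-bonded to S3, and S3 is singly bonded to O8. As drawn, S3 bears a formal positive charge and O8 a formal negative charge. In the alkyne, C1 and C5 share a triple bond; C1 carries the trifluoromethyl group and C5 carries a hydrogen.

The right side of the arrow is a five-membered ring: O8 is bonded to C1, C1 is double-bonded to C5, C5 is bonded to C7, C7 is bonded to S3, and S3 is bonded to O8. The trifluoromethyl group stays on C1, the cyclopentyl ring stays on C7, and the formal charges are gone.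

Setting the two sides against each other, C7-C5 forms and O8-C1 forms, so two new bonds link the partners. C7-S3 drops to a single bond. C5-C1 is a triple bond on the left and a double bond on the right.

The structures leave several things open. How high is the barrier between the two sides? Where along the path does the transition state lie? Does the path pass through one stage or several? And where along the stretch in which the bonds change does each of the two new bonds reach its midpoint?

What follows is electronic energy at B3LYP-D3(BJ)/def2-SVP in the gas phase wherever nothing else is named, with each barrier counted from the complex of the two partners. Bond orders are Wiberg bond orders in the IAO basis.

Following the path from the reactant end, the thing to locate is the top of the climb. The transition state comes at 39% of the stretch of the path in which the bonds change. Judged by how far the bond changes have come, the transition state is early.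

In the molecule at that point there are two gaps to look at, the one between C7 and C5 and the one between O8 and C1, each with its bond order. At 39% of the stretch of the path in which the bonds change the electronic energy at B3LYP-D3(BJ)/def2-SVP in the gas phase is 12.8 kcal/mol above the complex of the two partners, with C7-C5 at 2.23 Å (bond order 0.33), O8-C1 at 2.15 Å (0.27).

The calculation assigns the step a barrier of 12.8 kcal/mol in electronic energy above the complex of the two partners at B3LYP-D3(BJ)/def2-SVP in the gas phase. Beside it stands a barrier of 20.3 kcal/mol in electronic energy above the complex of the two partners at ωB97M-V/def2-TZVP//B3LYP-D3(BJ)/def2-SVP in the gas phase.

Along the whole of it, the path has a single stage.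

The next thing to look at is where each of the two new bonds reaches its midpoint. C7-C5 is half changed at 50% of the stretch of the path in which the bonds change, and O8-C1 is half changed at 58% of that stretch.

Further along the stretch, the same two pairs of atoms come into view again. At 96% of the stretch of the path in which the bonds change the electronic energy at B3LYP-D3(BJ)/def2-SVP in the gas phase is 40.0 kcal/mol below the complex of the two partners, with C7-C5 at 1.64 Å (bond order 0.96), O8-C1 at 1.45 Å (0.98). The point at 96% of that stretch is not the path's end: its energy stands 26.6 kcal/mol above the minimum at the product end of the path. The step carries a reaction energy of -66.6 kcal/mol in electronic energy between the minima at the two ends of the path at B3LYP-D3(BJ)/def2-SVP in the gas phase. The def2-SVP basis is too small for the bonds of oxidised sulfur. B3LYP-D3(BJ)/def2-SVP puts this step's reaction energy too low: on the same geometries ωB97M-V/def2-TZVP gives -56.6 kcal/mol.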